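The case is `FC(F)(c1ccc(-c2cc(c[c:5]([C@H:2]3[CH2:6][CH2:3][CH2:7][C@@H:1]([CH3:4])[NH:9]3)c2)[C@@H](CC(C)C)C(=O)O)cc1)F`. Walking in from the isobutyl end, the chain reaches a stereocentre that carries a carboxylic acid and is bonded to the central benzene ring. That ring bears, on one side, a further benzene ring ending in a trifluoromethyl group and, on the other, at the aromatic carbon C5, the saturated nitrogen ring C2-C6-C3-C7-C1-N9. No bond forms or breaks: this is a piperidine ring leaving its chair. The isobutyl group, the acid and both aromatic rings lie outside the moving part, and they reach it only through the C5-C2 bond. Within the ring, C2 and C1 are stereocentres flanking N9, C1 carries the methyl group C4, N9 carries H9, and C6, C3 and C7 are plain methylene carbons. The source of both geometries and energies is OrbMol v2, which is a neural network potential. The drawing fixes the configurations at C2 and C1, yet it leaves the ring's shape open. Which chair does the ring stand in, and are C5, C4 and H9 axial or equatorial there? Into what form does it fold? Does the geometry at N9 change along the way? How far does the puckering of the ring go? What does the passage cost, and how far above the start does it end? The chair is the one in which C5 on C2 is equatorial, C4 on C1 is equatorial and H9 on N9 is axial. A chair stands at the start and a twist-boat at the end. The opposite chair lies beyond this step and was not computed. In the chair the sum of the three bond angles at N9 is about 330°, at the transition state 331°, in the twist-boat about 330°. The ring's puckering amplitude is 0.54 Å in the chair, 0.54 Å in the transition structure and 0.76 Å in the twist-boat. The measure is gas-phase electronic energy, from the first minimum, except where stated. The passage from the chair carries a barrier of 10.5 kcal/mol in electronic energy and a barrier of 10.7 kcal/mol in free energy at 298 K, low modes after Grimme. The barrier rests on a single initial conformer. Counted from the start, the final form is 5.1 kcal/mol higher in electronic energy. In free energy at 298 K, the end minus the start is 5.4 kcal/mol. The potential imitates ωB97M-V/def2-TZVPD. The same profile gives 5.4 kcal/mol in electronic energy for the reverse step.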